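Start with the reactant as it sits in its own minimum, every bond still as drawn: `C[C:2]12N(O)[CH:4]1[CH:9]=[N:7]2`. It is a small fused bicycle. C2 carries a methyl group and is bonded to the ring nitrogen that bears the hydroxyl group, to C4 and to N7. C4 is bonded to that same hydroxylated nitrogen, to C2 and to C9. C9 and N7 are joined by a double bond. So C2-C4 is the bond shared by the two rings: on one side a three-membered ring closed by the hydroxylated nitrogen, on the other a four-membered ring that runs through C9 and N7.

The product is `C[c:2]1n(O)[cH:4][cH:9][n:7]1`, a single five-membered ring with the methyl group still on C2 and the hydroxyl group still on its nitrogen. Comparing the two drawings atom by atom, the only bond that breaks is C2-C4. No new bond forms between atoms that were unconnected. Once the shared bond is gone, the two small rings merge into the five-membered one, and the bonds around it, C4-C9, C9-N7 and C2-N7, are redistributed within the new ring.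

That leaves a few practical questions. How long can C2-C4 get, and what does each bit of stretching cost? Where along the stretch does the transition state lie? Does the ring open in one go, or is there a stop on the way? And how high is the barrier?

Two conventions are needed for what comes next. On energies, energies are given in electronic energy at B3LYP-D3(BJ)/def2-SVP in the gas phase, unless something else is named, and a barrier is counted from the minimum at the reactant end of the path. On bonding, by bond order is meant the Wiberg bond order in the IAO basis.

The thing to watch is the shared bond itself, its length and its bond order. Near the reactant end, at 7% of the stretch of the path in which the bonds change the electronic energy at B3LYP-D3(BJ)/def2-SVP in the gas phase is 5.2 kcal/mol above the minimum at the reactant end of the path, with C2-C4 at 1.55 Å (bond order 0.89).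

The next place to look is further toward the product end, again at the same bond. There, at 53% of the stretch of the path in which the bonds change the electronic energy at B3LYP-D3(BJ)/def2-SVP in the gas phase is 19.3 kcal/mol above the minimum at the reactant end of the path, with C2-C4 at 1.75 Å (bond order 0.64).

At which place is the bond midway in its change? According to the calculation, C2-C4 is half changed at 66% of the stretch of the path in which the bonds change.

Now the location of the top. On the computed path, the transition state comes at 79% of that stretch. Judged by how far the bond changes have come, the transition state is late. The reacting atoms C2 and C4 there form a ring of three atoms with the bridging nitrogen.

As for a possible stop on the way, the path runs in one stage.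

Last comes the height of the hill that the molecule has to cross to open up. The path's own top corresponds to a 23.5 kcal/mol barrier in electronic energy above the minimum at the reactant end of the path at B3LYP-D3(BJ)/def2-SVP in the gas phase. Energies recomputed on the same geometries give a 24.6 kcal/mol barrier in electronic energy above the minimum at the reactant end of the path at ωB97M-V/def2-TZVP//B3LYP-D3(BJ)/def2-SVP in the gas phase.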